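Start with what you can read off the drawing. The azide `CSc1ccc([N:9]=[N+:1]=[N-:2])cc1` is a chain of three nitrogens: N9 carries the aryl ring, N1 stands in the middle, and N2 is the terminal nitrogen with nothing on it. The aryl ring has a methylthio group para to N9. Its partner `N#C[C:3](C#N)=[CH2:4]` has two distinct ends: C3 carries two cyano groups, and C4 is a bare methylene end.

What can these two molecules do? The fork comes down to which carbon meets which nitrogen. One branch is the substituted carbon at terminal nitrogen path, `CSc1ccc([N:9]=[N+:1]=[N-:2])cc1.N#C[C:3](C#N)=[CH2:4]>>CSc1ccc([N:9]2[N:1]=[N:2][C:3](C#N)(C#N)[CH2:4]2)cc1`. Here N9-C4 forms and N2-C3 forms, giving `CSc1ccc(N2CC(C#N)(C#N)N=N2)cc1`. The other branch is the substituted carbon at substituted nitrogen path, `CSc1ccc([N:9]=[N+:1]=[N-:2])cc1.N#C[C:3](C#N)=[CH2:4]>>CSc1ccc([N:9]2[N:1]=[N:2][CH2:4][C:3]2(C#N)C#N)cc1`. Here N9-C3 forms and N2-C4 forms, giving `CSc1ccc([N:9]2[N:1]=[N:2][CH2:4][C:3]2(C#N)C#N)cc1`. Keep the labels in front of you: N9 and N2 swap partners between the paths. On either path C3-C4 and N9-N1 drop to single bonds. Each product is drawn with a five-membered ring, and each path forms two bonds.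

Which pairing would you bet on from the structures alone? The forecaster reasoned that the methylthio group would make the azide the nucleophilic partner. It reasoned that the alkene would be the electrophile at C4, with the two cyano groups taking up negative charge on C3. It thought that N2 should reach for C4 and that C3 should then close onto N9. The forecaster argued that the opposite pairing would be a mismatch of polarity, with N2 forced onto the carbon bearing the cyano groups, but here it mistook N2 for the nucleophilic end, which in an azide is the substituted nitrogen, N9. The forecaster expected that the substituted carbon at substituted nitrogen path would have the lower barrier. The forecaster judged that the gap between the two barriers would be clearly more than a near tie.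

Energies come next, and one convention covers them: unless something else is named, an energy here is an electronic energy at ωB97M-V/def2-TZVP on geometries from B3LYP-D3(BJ)/def2-SVP in the gas phase, and a barrier is counted from the separated molecules. The blind forecast that the substituted carbon at substituted nitrogen path would have the lower barrier does not hold: the barrier in electronic energy above the separated molecules at ωB97M-V/def2-TZVP//B3LYP-D3(BJ)/def2-SVP in the gas phase on the substituted carbon at terminal nitrogen path, 14.5 kcal/mol, is lower than that on the substituted carbon at substituted nitrogen path, 16.8 kcal/mol. On the size of the gap, the blind forecast of 4.0 kcal/mol for the gap by which the substituted carbon at substituted nitrogen path would lie below the other, both barriers taken in electronic energy above the separated molecules at ωB97M-V/def2-TZVP//B3LYP-D3(BJ)/def2-SVP in the gas phase, came out 6.3 kcal/mol too large.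

What do the two transition states look like? You want the lengths of the new bonds, and you want to know which bond has come further on each path. One convention comes before that: bond orders are Wiberg bond orders in the IAO basis and charges are IAO charges, at B3LYP-D3(BJ)/def2-SVP. One saddle point shows lengths of 1.92 Å for N9-C4 and 2.38 Å for N2-C3 at the transition state of the substituted carbon at terminal nitrogen path. At the transition state of the substituted carbon at terminal nitrogen path, N9-C4 is further along than N2-C3. The other saddle point shows lengths of 2.37 Å for N9-C3 and 1.88 Å for N2-C4 at the transition state of the substituted carbon at substituted nitrogen path. At the transition state of the substituted carbon at substituted nitrogen path, N2-C4 is further along than N9-C3. Where do they sit along the reaction? The transition state is early in both paths.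

You now have both barriers, counted from the same zero. Set them side by side. The barrier in electronic energy above the separated molecules at ωB97M-V/def2-TZVP//B3LYP-D3(BJ)/def2-SVP in the gas phase of the substituted carbon at terminal nitrogen path lies 2.3 kcal/mol below that of the substituted carbon at substituted nitrogen path. By that measure, The substituted carbon at terminal nitrogen path is favoured over the substituted carbon at substituted nitrogen path, of the paths computed. That verdict belongs to the level named in the gap, and the levels tried divide on which path has the lower barrier. For the level of the geometries, the barrier in electronic energy above the separated molecules at B3LYP-D3(BJ)/def2-SVP in the gas phase on the substituted carbon at substituted nitrogen path, 9.0 kcal/mol, and that on the substituted carbon at terminal nitrogen path, 9.8 kcal/mol, are about the same.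

Two quantities remain to compare. What about the products? The reaction energy in electronic energy between the separate, relaxed molecules of the two sides at ωB97M-V/def2-TZVP//B3LYP-D3(BJ)/def2-SVP in the gas phase on the substituted carbon at substituted nitrogen path, -20.5 kcal/mol, and that on the substituted carbon at terminal nitrogen path, -20.7 kcal/mol, are about the same. And the charges at the saddle points? Start at the nitrogen with the aryl ring, where the charge on N9 at the transition state of the substituted carbon at substituted nitrogen path, -0.15 e, and that at the transition state of the substituted carbon at terminal nitrogen path, -0.13 e, are about the same. At the terminal nitrogen, the charge on N2 at the transition state of the substituted carbon at terminal nitrogen path, -0.09 e, is more positive than that at the transition state of the substituted carbon at substituted nitrogen path, -0.14 e. Does the charge on N2 go along with the barrier here?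

In this pair the lower barrier in electronic energy above the separated molecules at ωB97M-V/def2-TZVP//B3LYP-D3(BJ)/def2-SVP in the gas phase goes with the less negative charge on N2 at the transition state.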